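`c1cc([C@H:2]2[CH:7]=[CH:6][CH2:8]2)co1>>c1cc(/[CH:2]=[CH:7]/[CH:6]=[CH2:8])co1`

`c1ccc(C[C@H:2]2[CH:7]=[CH:6][CH2:8]2)cc1>>c1ccc(C/[CH:2]=[CH:7]/[CH:6]=[CH2:8])cc1`

Taken from left to right as drawn, each of the two reactions is an electrocyclic ring opening of a cyclobutene.

Swap one group on C2 and the 3-furyl member becomes the benzyl member. On the left-hand side of each reaction stands a four-membered ring made of C2, C7, C6 and C8, with the group on C2, a ring double bond between C7 and C6, and C8 as the ring methylene carbon. On the right-hand side stands an open-chain diene, with the group on one end and a methylene end on the other.

Both members make the same bond changes. C2-C8 breaks, so the ring is gone. C2-C7 rises to a double bond, drawn trans. C6-C8 rises to a double bond, and C8 is now the methylene end. C7-C6 drops to a single bond.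

The changed group sits on C2, an atom whose bonds change, on both sides of each reaction. In the 3-furyl member, a carbon of the five-membered furan ring is bonded straight to C2. In the benzyl member, a methylene carbon stands between C2 and the six-membered phenyl ring.

Neither kind of energy has structures of its own: structures and harmonic frequencies are those of B3LYP-D3(BJ)/def2-SVP; one definition serves both members: right-hand side less left-hand side, taken between the reactant and the product, each at its lowest located minimum; what is compared throughout is the reaction energy at B3LYP-D3(BJ)/def2-SVP in the gas phase; reaction energies are ranked with their signs, the more negative being the lower, and not ranked at 1.0 kcal/mol or less apart; in the zero-point-corrected energy each molecule's electronic energy is raised by the zero-point energy of its harmonic vibrations.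

For the reaction energy in electronic energy the calculation returns -17.7 kcal/mol for the 3-furyl member and -12.9 kcal/mol for the benzyl member: the 3-furyl member is lower in reaction energy by 4.8 kcal/mol.

In the zero-point-corrected energy the reaction energy of the 3-furyl member is -18.3 kcal/mol and that of the benzyl member -13.8 kcal/mol, so that the 3-furyl member lies 4.5 kcal/mol lower.

The benzyl member's reaction energy less the 3-furyl member's equals the energy of an exchange on paper, in which the benzyl member's reaction runs forwards and the 3-furyl member's backwards.

From electronic energy to the zero-point-corrected energy, -0.6 kcal/mol is the shift of the 3-furyl member's reaction energy and -0.9 kcal/mol that of the benzyl member's; the difference reads +4.8 kcal/mol in electronic energy and +4.5 kcal/mol in the zero-point-corrected energy and so changes by 0.3 kcal/mol.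

Within the class (177 counted pairs from 120 reactions), the median shift of a reaction energy is 0.8 kcal/mol in size, the median change of a difference 0.2 kcal/mol; eight in ten differences change by 0.3 kcal/mol or less; for the 114 pairs that can be ranked in electronic energy, the ranking in the zero-point-corrected energy is the same in 111, reversed in none and too close to call in 3; this pair is one of the pairs counted for the class.

For one more pair from the class, the difference in the zero-point-corrected energy can be put equal to the one in electronic energy, a rule that is off by 0.3 kcal/mol or less eight times out of ten; the ranking is kept in 111 of 114 ranked pairs; a difference changes by 0.2 kcal/mol in the median, a reaction energy on its own shifts by 0.8 kcal/mol: at least twice as much; the accuracy of the harmonic treatment is not what these counts test.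

For this pair the rule is off by 0.3 kcal/mol, a miss within the 0.3 kcal/mol that covers eight pairs in ten; in electronic energy as in the zero-point-corrected energy, the lower reaction energy belongs to the 3-furyl member.

How often such an estimate holds was counted on some computed cases of the class; for further cases it may hold less often.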